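`[Cl:3][C:1][Cl:9].CC(=O)OCC[C:8]#[CH:2]>>CC(=O)OCC[C:8]1=[CH:2][C:1]1([Cl:3])[Cl:9]`

`[Cl:3][C:1][Cl:9].O=C(C[C:8]#[CH:2])C(F)(F)F>>O=C(C[C:8]1=[CH:2][C:1]1([Cl:3])[Cl:9])C(F)(F)F`

The pair shown is made of two reactions of a single class: from left to right as drawn, an addition of a singlet carbene to an alkyne (a cyclopropene forms) each time.

One group is swapped: the acetoxymethyl member carries an acetoxymethyl group where the trifluoroacetyl member carries a trifluoroacetyl group. On the left-hand side of each reaction stand two molecules. One is the carbene, the same in both members, whose carbon C1 bears the chlorine atoms Cl3 and Cl9. The other is a terminal alkyne, with C2 as the end carbon carrying hydrogen and C8 as the inner carbon. On the right-hand side stands one molecule, a cyclopropene whose three-membered ring is made of C1, C2 and C8. Two bonds form, C1-C2 and C1-C8. C2-C8 is a triple bond on the left-hand side and a double bond in the ring on the right-hand side. No atom leaves. The changed group stands on none of C1, C2 and C8. On both sides it hangs on a methylene carbon bonded to C8, one carbon away from the atoms whose bonds change. In the acetoxymethyl member, that methylene carbon is joined through a second methylene to the ester oxygen. In the trifluoroacetyl member, it is bonded straight to the ketone carbonyl carbon, which bears the trifluoromethyl group.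

Lower means further towards the negative; at 1.0 kcal/mol or less apart, two reaction energies are too close to call; the four reaction energies are electronic energies, computed at B3LYP-D3(BJ)/def2-SVP; right-hand side less left-hand side, taken between the separate, relaxed molecules of the two sides: that is either member's reaction energy; structures are not part of the comparison: reactants and products are the gas-phase ones in both media. The reaction energies in the gas phase are -75.0 kcal/mol (the acetoxymethyl member) and -73.0 kcal/mol (the trifluoroacetyl member): the acetoxymethyl member is lower in reaction energy by 2.0 kcal/mol. For the reaction energy in a conductor-like polarizable continuum model of toluene the calculation returns -74.5 kcal/mol for the acetoxymethyl member and -72.8 kcal/mol for the trifluoroacetyl member; the difference comes to 1.7 kcal/mol, and the lower value belongs to the acetoxymethyl member. The difference, the trifluoroacetyl member's reaction energy less the acetoxymethyl member's, is itself a reaction energy: that of a formal exchange, the trifluoroacetyl member's reaction run forwards and the acetoxymethyl member's run backwards. On going from the gas phase to the conductor-like model of toluene the reaction energy of the acetoxymethyl member shifts by +0.5 kcal/mol, the one of the trifluoroacetyl member by +0.2 kcal/mol; that takes the difference from +2.0 kcal/mol to +1.7 kcal/mol: a change of 0.3 kcal/mol. For 177 pairs from 135 reactions of the class, a pair's difference changes by a median of 0.2 kcal/mol, against 0.3 kcal/mol for a reaction energy alone, both as sizes; in eight pairs out of ten the change is 0.4 kcal/mol or less; 79 pairs can be ranked in the gas phase, and in the conductor-like model of toluene the ranking is unchanged in 72, reversed in none and lost, as too close, in 7; this pair was itself counted. On a further pair from this class, take the difference in the conductor-like model of toluene to be its value in the gas phase: within 0.4 kcal/mol of that value eight times out of ten; in 72 of the 79 ranked pairs the lower member stays the same; single reaction energies are shifted more, but less than twice as much: 0.3 kcal/mol against 0.2 kcal/mol in the median; whether the continuum model is right in itself, these counts do not say. This pair's own difference changes by 0.3 kcal/mol between the two settings, within the rule's 0.4 kcal/mol; in the gas phase as in the conductor-like model of toluene, the lower reaction energy belongs to the acetoxymethyl member.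

How often such an estimate holds was counted on some computed cases of the class; for further cases it may hold less often.

The gas-phase reaction energies are better taken from ωB97M-V/def2-TZVP, which on the same geometries gives -68.0 kcal/mol for the acetoxymethyl member and -67.9 kcal/mol for the trifluoroacetyl member. By those values the two reaction energies are too close to rank. In toluene, by the same solvent shifts as above, they become -67.5 kcal/mol for the acetoxymethyl member and -67.7 kcal/mol for the trifluoroacetyl member, so there the two reaction energies are too close to rank.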